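`Clc1ccc(/[CH:1]=[CH:8]/[CH2:3][O:2][C:5](C(Cl)(Cl)Cl)=[NH:9])cc1`

The ring to watch holds six atoms, N9, C5, O2, C3, C8 and C1, and every bond change in this reaction lies on it: `Clc1ccc(/[CH:1]=[CH:8]/[CH2:3][O:2][C:5](C(Cl)(Cl)Cl)=[NH:9])cc1>>Clc1ccc([C@@H:1]([NH:9][C:5](C(Cl)(Cl)Cl)=[O:2])[CH:8]=[CH2:3])cc1`. The starting material is an allyl trichloroacetimidate. C5 carries the trichloromethyl group, has a single bond to O2 and a double bond to N9, and N9 bears one hydrogen. O2 is bonded to the methylene carbon C3, and C3 is bonded to C8. C8 bears one hydrogen and has a trans double bond to C1. C1 bears one hydrogen and a phenyl ring with a chlorine para to C1. In the one step drawn, the new bond N9-C1 forms at the aryl end of the alkene, and O2-C3 breaks at the allyl end. Around the ring, C5-O2 rises to a double bond, N9-C5 drops to a single bond, C3-C8 rises to a double bond, and C8-C1 drops to a single bond. What is new in the product is an amide nitrogen on a stereocentre: C1 now holds the aryl ring, a hydrogen, N9 and a vinyl group.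

Of this reaction's class 39 reactions are computed by us and summarised on a card (the numbers of one class's reactions, counted together); each is, as drawn, a [3,3]-sigmatropic rearrangement of an allylic imidate to an amide (the Overman type); all of them start from an allyl trifluoroacetimidate with an (E) aryl or hetaryl group, or a (Z) aryl or hetaryl group on the far end carbon of the allyl part, or an allyl trichloroacetimidate with an (E) aryl or hetaryl group on the far end carbon of the allyl part; where a reaction has more than one path, the card counts the one that passes through a chair-shaped saddle point. The level is ωB97M-V/def2-TZVP//B3LYP-D3(BJ)/def2-SVP in the gas phase, the energies are electronic, and a barrier counts from the minimum at the reactant end of the path. With 32.5 kcal/mol as their median, eight of ten of the card's barriers fall between 28.1 kcal/mol and 35.8 kcal/mol. On its own members, one left out at a time, the card's estimate errs by 3.2 kcal/mol on the mean and stays within two kcal/mol for 10% of them. The other members' median gives this reaction 32.3 kcal/mol. Computed for this reaction itself, the barrier is 34.9 kcal/mol. The range of eight in ten of the card's barriers has this one inside it. The estimate stands 2.6 kcal/mol too low, which is smaller than the 3.2 kcal/mol that the card errs by on the mean. At the saddle point, eight of ten of the card's reactions show N9-C1 at 2.23 Å to 2.30 Å; estimate 2.26 Å, calculation 2.26 Å; eight of ten of the card's reactions show O2-C3 at 2.05 Å to 2.11 Å; estimate 2.07 Å, calculation 2.07 Å.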